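First, what the forecaster had. It could see the structures, the bonds that change, the level, the medium and the question. It could see no number of the calculation. Here is the step as drawn: `c1(=O)c(O)cn(c(c1)C[N:5](CCC[CH2:4][Br:7])CCNc1c2c(ncc1)cc(cc2)Cl)C1CC1>>c1(Cl)ccc2c(nccc2NCC[N+:5]2(CCC[CH2:4]2)Cc2cc(=O)c(O)cn2C2CC2)c1.[Br-:7]`. In kind, the step is a ring closure in which an amine displaces bromide from its own chain.

I read the drawing before anything else. N5 bears three carbon groups. C4 is the terminal carbon of the four-carbon chain on N5, and it carries Br7. So N5-C4 forms and C4-Br7 breaks. The product holds a new five-membered ring. The left side is neutral. The right side is a cation and a bromide anion.

Now the forecaster's reasoning. The forecaster reasoned that a neutral amine and a neutral alkyl bromide become a cation and an anion. It expected strong charge separation at the transition state. It reasoned that the gas phase offers nothing to steady that charge, and this should raise the barrier. The forecaster judged that a primary carbon and a good leaving group should pull the barrier down. It expected the tether to bend the angle at C4 and cost a little energy. It thought the pyridinone-bearing methyl group would slightly reduce the nucleophilicity of N5. It reasoned that the dipole of the pyridinone could help steady the ion pair. The forecaster pictured C4-Br7 stretched at the transition state. It expected N5-C4 there to be longer than in the product. The forecaster concluded with one figure for the barrier and one length for each changing bond.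

I turn to the height. Geometries and energies were computed with OrbMol v2, a neural network potential. The measure is gas-phase electronic energy, from the minimum on the reactant side. The calculation arrives at a barrier that comes to 28.2 kcal/mol. The blind forecast of 23.0 kcal/mol for the barrier turned out 5.2 kcal/mol too low. The same step carries a reaction energy that comes to 5.7 kcal/mol from start to end of the path, where the products lie together as an ion pair. A single starting conformer lies behind the barrier.

Now the saddle point itself. Bond orders are Wiberg values, computed with GFN2-xTB. The computed structure carries a bond order of 0.35 for N5-C4 at the saddle point and a bond order of 0.53 for C4-Br7.

Next the bond that breaks. I take C4-Br7 at 1.95 Å at the reactant end. Beside it stands C4-Br7 at 2.54 Å in the transition state. The forecast of 2.55 Å for C4-Br7 turned out 0.01 Å too long.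

Last the bond that forms. I take N5-C4 at 1.53 Å at the path's end. Against that stands N5-C4 at 1.99 Å at the transition state. The guess of 2.05 Å for N5-C4 came out 0.06 Å too long. The potential was built to copy ωB97M-V/def2-TZVPD. The uphill reaction energy belongs to the gas phase. A polar solvent stabilises the ammonium and bromide ions, and there such a ring closure runs downhill.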